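I start with the drawing: `CCOC(=O)[C:2](=[CH:6]/[CH:1]=[CH2:4])/[CH:5]=[CH:11]\[CH3:9]>>CCOC(=O)[C:2](/[CH:6]=[CH:1]\[CH3:4])=[CH:5]/[CH:11]=[CH2:9]`. C9 is a methyl carbon on C11. C4 is a terminal methylene carbon on C1. The ester group sits on C2. C2 is the middle atom of the carbon chain C9, C11, C5, C2, C6, C1, C4. H9 stands on C9 at the left and on C4 at the right. So H9-C9 breaks and H9-C4 forms. C9-C11, C5-C2 and C6-C1 each rise to a double bond. C11-C5, C2-C6 and C1-C4 each drop to a single bond. Now I can name the step.

As drawn, from left to right, this step is a [1,7]-sigmatropic hydrogen shift.

How high is the barrier? I begin with what the forecaster reasoned from the structures alone. The forecaster thought the cis double bonds would let the triene fold into a helix. It pictured H9 passing over one face of the chain and landing on the opposite face. The forecaster reasoned that the long chain would let the two ends approach each other with ease. It expected the ester group on C2 to exert only a mild influence. The forecaster judged that turning the methyl group toward C4 would add only a small electronic cost. For the two sides, it reasoned that the arms would merely exchange roles, so their energies should differ by no more than a change of resting conformation would bring.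

Now I need real numbers. Energies are given in electronic energy at ωB97M-V/def2-TZVP//B3LYP-D3(BJ)/def2-SVP in the gas phase, unless something else is named, and a barrier is counted from the reactant at its lowest located minimum. The calculation gives a 28.0 kcal/mol barrier in electronic energy above the reactant at its lowest located minimum at ωB97M-V/def2-TZVP//B3LYP-D3(BJ)/def2-SVP in the gas phase. The blind forecast of 22.0 kcal/mol for the barrier in electronic energy above the reactant at its lowest located minimum at ωB97M-V/def2-TZVP//B3LYP-D3(BJ)/def2-SVP in the gas phase lies 6.0 kcal/mol under the calculated value.

Next I check the starting point of the count. I move the zero to the minimum that the path itself starts from. Counted that way, I get a 23.4 kcal/mol barrier in electronic energy above the minimum at the reactant end of the path at ωB97M-V/def2-TZVP//B3LYP-D3(BJ)/def2-SVP in the gas phase.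

Then I turn to the level of theory. I keep the geometries and change only the energy method. On the geometries optimised at B3LYP-D3(BJ)/def2-SVP, the saddle point's and those of the minima on both sides, the barrier in electronic energy above the reactant at its lowest located minimum in the gas phase comes to 20.3 kcal/mol at B3LYP-D3(BJ)/def2-SVP, 23.1 kcal/mol at B3LYP/6-31G(d), 25.1 kcal/mol at M06-2X/6-31G(d), 18.6 kcal/mol at PBE0-D3(BJ)/def2-SVP and 28.0 kcal/mol at ωB97M-V/def2-TZVP. I take the shifts one at a time. To begin, going from B3LYP-D3(BJ)/def2-SVP to B3LYP/6-31G(d)//B3LYP-D3(BJ)/def2-SVP, in electronic energy in the gas phase, raises the barrier, counted from the reactant at its lowest located minimum, by 2.8 kcal/mol. Next, going from B3LYP-D3(BJ)/def2-SVP to M06-2X/6-31G(d)//B3LYP-D3(BJ)/def2-SVP, in electronic energy in the gas phase, raises the barrier, counted from the reactant at its lowest located minimum, by 4.8 kcal/mol. Finally, going from B3LYP-D3(BJ)/def2-SVP to PBE0-D3(BJ)/def2-SVP//B3LYP-D3(BJ)/def2-SVP, in electronic energy in the gas phase, lowers the barrier, counted from the reactant at its lowest located minimum, by 1.7 kcal/mol.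

That leaves the place where the step leads. The path ends with a reaction energy in electronic energy between the minima at the two ends of the path at ωB97M-V/def2-TZVP//B3LYP-D3(BJ)/def2-SVP in the gas phase that comes to 0.6 kcal/mol. The geometry level has a reaction energy in electronic energy between the minima at the two ends of the path at B3LYP-D3(BJ)/def2-SVP in the gas phase that comes to 0.5 kcal/mol. I also note a reaction energy in electronic energy between the separate, relaxed molecules of the two sides at ωB97M-V/def2-TZVP//B3LYP-D3(BJ)/def2-SVP in the gas phase that comes to 0.0 kcal/mol. The blind forecast of 0.0 kcal/mol for the reaction energy in electronic energy between the separate, relaxed molecules of the two sides at ωB97M-V/def2-TZVP//B3LYP-D3(BJ)/def2-SVP in the gas phase is exactly the calculated value and counts as a hit.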